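In `Cl[c:2]1o[cH:8][cH:9][cH:5]1` the chlorine sits on C2, next to the ring oxygen, and C8, the other carbon on that oxygen, carries a hydrogen. In `COC(=O)OC[CH:7]=[O:6]` the aldehyde carbon C7 carries a hydrogen and a methylene group, which leads on to the carbonate group; O6 is the carbonyl oxygen. The step as drawn is `Cl[c:2]1o[cH:8][cH:9][cH:5]1.COC(=O)OC[CH:7]=[O:6]>>COC(=O)OC[C@@H:7]1[C@@H:8]2O[C@@:2](Cl)([CH:5]=[CH:9]2)[O:6]1`. The step drawn here, read from left to right, is a hetero-Diels-Alder reaction of a diene with a heterodienophile.

Which bonds change? Two bonds form, C8-C7 and C2-O6. C7-O6 drops to a single bond, C8-C9 and C5-C2 drop to single bonds, and C9-C5 rises to a double bond.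

How high should the barrier be, and where should the step end? The forecaster reasoned that a carbonyl group would be a poorer dienophile than an activated alkene. It reasoned that the furan would have to surrender the stabilization of its ring. The forecaster thought that two new sigma bonds would by themselves pay well for the carbonyl pi bond and one furan pi bond. It expected the lost stabilization of the furan and the cost of the bicyclic skeleton to take back much of that gain. It expected the product to lie below the separated reactants.

How high is the saddle point? The setting, unless another is named: electronic energy, ωB97M-V/def2-TZVP//B3LYP-D3(BJ)/def2-SVP, the gas phase, with a barrier measured from the separated molecules. The calculation gives a 21.3 kcal/mol barrier at ωB97M-V/def2-TZVP//B3LYP-D3(BJ)/def2-SVP in the gas phase, in electronic energy, above the separated molecules. The blind forecast of 25.0 kcal/mol for the barrier in electronic energy above the separated molecules at ωB97M-V/def2-TZVP//B3LYP-D3(BJ)/def2-SVP in the gas phase was 3.7 kcal/mol too high.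

What does each further kind of energy make of this climb? With zero-point energy comes a 22.9 kcal/mol barrier at ωB97M-V/def2-TZVP//B3LYP-D3(BJ)/def2-SVP in the gas phase, in electronic energy with zero-point energy, above the separated molecules. Enthalpy brings a 22.2 kcal/mol barrier at ωB97M-V/def2-TZVP//B3LYP-D3(BJ)/def2-SVP in the gas phase, in enthalpy, above the separated molecules. Free energy stands at a 35.9 kcal/mol barrier at ωB97M-V/def2-TZVP//B3LYP-D3(BJ)/def2-SVP in the gas phase, in free energy (harmonic, 1 atm), above the separated molecules. The treatment of low modes after Grimme gives a 37.0 kcal/mol barrier at ωB97M-V/def2-TZVP//B3LYP-D3(BJ)/def2-SVP in the gas phase, in free energy (low modes after Grimme, 1 atm), above the separated molecules.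

A standard state is the reference pressure or concentration at which each species is counted; for dissolved molecules it is a concentration in moles per litre. The molar standard state gives a 34.0 kcal/mol barrier at ωB97M-V/def2-TZVP//B3LYP-D3(BJ)/def2-SVP in the gas phase, in free energy (harmonic, 1 M), above the separated molecules. With the Grimme treatment of low modes, it gives a 35.1 kcal/mol barrier at ωB97M-V/def2-TZVP//B3LYP-D3(BJ)/def2-SVP in the gas phase, in free energy (low modes after Grimme, 1 M), above the separated molecules.

From where is the climb counted? The complex of the two partners offers a second zero. From that zero the path has a 25.5 kcal/mol barrier at ωB97M-V/def2-TZVP//B3LYP-D3(BJ)/def2-SVP in the gas phase, in electronic energy, above the complex of the two partners. Free energy from that zero comes to a 30.3 kcal/mol barrier at ωB97M-V/def2-TZVP//B3LYP-D3(BJ)/def2-SVP in the gas phase, in free energy (harmonic, 1 atm), above the complex of the two partners.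

Where does the step lead? The step has a reaction energy of -3.3 kcal/mol at ωB97M-V/def2-TZVP//B3LYP-D3(BJ)/def2-SVP in the gas phase, in electronic energy, between the separate, relaxed molecules of the two sides. The blind forecast of -4.0 kcal/mol for the reaction energy in electronic energy between the separate, relaxed molecules of the two sides at ωB97M-V/def2-TZVP//B3LYP-D3(BJ)/def2-SVP in the gas phase was 0.7 kcal/mol too low, which counts as a hit. The path has a reaction energy of 0.8 kcal/mol at ωB97M-V/def2-TZVP//B3LYP-D3(BJ)/def2-SVP in the gas phase, in electronic energy, between the minima at the two ends of the path. It also has a reaction energy of 7.1 kcal/mol at B3LYP-D3(BJ)/def2-SVP in the gas phase, in electronic energy, between the minima at the two ends of the path.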